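How do I read this step from its structures, and how high is its barrier?

Start with the reaction as drawn: `N#C[C:4]1=[CH:1][CH2:8][S:2](=O)(=O)[CH2:3][CH:6]=[CH:5]1>>N#C/[C:4]([CH:1]=[CH2:8])=[CH:5]/[CH:6]=[CH2:3].O=[S:2]=O`.

As drawn, from left to right, this step is a cheletropic loss of sulfur dioxide from a 2,7-dihydrothiepine 1,1-dioxide to a hexa-1,3,5-triene whose middle double bond is cis along the chain.

Look first at what surrounds the two bonds to sulfur. The reactant is a seven-membered ring. S2 carries two oxygens and is bonded to two methylene carbons, C8 and C3. Next to C8 stands C1, a ring CH that is double-bonded to C4, and C4 carries the cyano group. Next to C3 stands C6, a ring CH that is double-bonded to C5, which is a CH bonded to C4.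

Two bonds break, C8-S2 and C3-S2, and S2 departs with its oxygens as sulfur dioxide. C8-C1 and C6-C3 each rise to a double bond, and C4-C5 rises to a double bond as well. C1-C4 and C5-C6 each drop to a single bond. The new open chain ends in two methylene groups, C8 and C3, and the cyano group stands on its middle double bond, C4-C5.

Both barriers count from the reactant at its lowest located minimum, at B3LYP-D3(BJ)/def2-SVP in the gas phase, with geometries and harmonic frequencies of that level; in this class one molecule passes through the saddle point.

Zero-point energy is what a molecule's vibrations keep at absolute zero; a barrier takes in its change from starting point to saddle point.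

This step has an electronic barrier of 20.1 kcal/mol; with zero-point energy it stands at 17.3 kcal/mol: a correction of -2.8 kcal/mol.

Counted over 109 of the class's steps, the correction has a median of -2.7 kcal/mol; the middle four fifths reach from -3.0 kcal/mol to -2.5 kcal/mol; the step told here lies inside that range.

A margin of 0.3 kcal/mol around the electronic barrier less 2.7 kcal/mol took in at least four in five of these steps: keep it for a further step.

Here: 17.4 kcal/mol with the median correction, 17.3 kcal/mol by the calculation: 0.1 kcal/mol apart, inside the margin. This step's electronic barrier is better taken from ωB97M-V/def2-TZVP, which on the same geometries gives 36.9 kcal/mol.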